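The groups at the reacting atoms can be read directly from the reaction as drawn, `COC(=O)[CH:4]=[N+:1]=[N-:6].C/[N:5]=[CH:3]/CC(F)(F)F>>COC(=O)[C@H:4]1[N:1]=[N:6][N:5](C)[C@H:3]1CC(F)(F)F`. In the diazo compound `COC(=O)[CH:4]=[N+:1]=[N-:6]`, C4 carries one hydrogen and the methyl ester group, whose carbonyl carbon is bonded directly to C4. C4 is doubly bonded to N1, which bears the formal positive charge, and N1 is doubly bonded to the terminal N6, which bears the formal negative charge. In the imine `C/[N:5]=[CH:3]/CC(F)(F)F`, N5 carries a methyl group, and C3 carries one hydrogen and a methylene group, which in turn carries the trifluoromethyl group. The ester group thus stands on a reacting carbon itself, while the trifluoromethyl group stands one carbon removed from C3.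

As drawn, from left to right, this step is a 1,3-dipolar cycloaddition of a diazo compound to an imine.

Two new bonds join the molecules: C4-C3 forms between the carbon of the diazo unit and the carbon of the imine, and N6-N5 forms between the terminal nitrogen and the imine nitrogen. C3 takes C4 as a new neighbour, and N5 takes N6. In the same step C4-N1 drops to a single bond, and C3-N5 drops to a single bond. N1-N6 is drawn as a double bond on both sides of the arrow. The product `COC(=O)[C@H:4]1[N:1]=[N:6][N:5](C)[C@H:3]1CC(F)(F)F` is drawn with no formal charges. It is a five-membered ring that runs from C4 through N1, N6, N5 and C3 and back to C4. In this ring C4 keeps its hydrogen and the ester group, C3 keeps its hydrogen and the methylene group with its trifluoromethyl group, and N5 keeps its methyl group, so that N5 now has single bonds to three neighbours: the methyl carbon, C3 and N6. C4 and C3 are adjacent in the ring, and each is drawn as a stereocentre. Every atom of the two molecules stays in the product, and no group leaves. At the saddle point the reacting atoms form a ring of five atoms, and the ester carbonyl group there is s-trans to the C4-N1 bond.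

Energies are electronic, at B3LYP-D3(BJ)/def2-SVP in the gas phase, counted from the complex of the two partners; how far a bond has come means the share made of its change in Wiberg bond order between the path's two ends. The barrier comes to 27.5 kcal/mol, the reaction energy to -10.2 kcal/mol. At the saddle point C4-C3 measures 2.08 Å (bond order 0.46) and N6-N5 measures 2.06 Å (bond order 0.39). At the saddle point the two forming bonds have come 41% of their way on the mean; its class, 53 steps computed alike, has a median of 37%, with eight of ten from 33% to 41%: this step lies at the upper edge of that span, within a point of its end. Up to a reaction energy of -14.6 kcal/mol, their median, these steps make up the more downhill half, with saddle points at a median of 34%; the other half at 40%: in this class the bonds have come less far at the saddle points of the more downhill steps; this step is of the less downhill half. Three classes computed alike, in the order of their median reaction energies, each with that median and with the median of how far the bonds have come at its saddle points: a 1,3-dipolar cycloaddition of an azomethine imine to an alkene, 126 steps: -37.4 kcal/mol, 31%; this step's class, 53 steps: -14.6 kcal/mol, 37%; an azide-tetrazole ring closure, 385 steps: +0.9 kcal/mol, 36%. Over the steps of this step's class the bond in C4-C3's place is the further along at the saddle point in 60 of every 100, the one in N6-N5's place in 0; in 40 the two are level or no call can be made; for this step no call can be made. In this step's class the bonds have come within 4 points of the class's median in eight of ten or more of the steps: so much to allow for on a next step of the class; less far the more downhill that next step is. At the more reliable ωB97M-V/def2-TZVP the median reaction energy for the azide-tetrazole ring closure would be about -5 kcal/mol in place of +0.9 kcal/mol, so over half of the steps counted for it are downhill, not uphill.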